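`C/[CH:6]=[S+:3]/[O-:2].C[C:8]#[C:4]c1ccoc1>>C[C@H:6]1[S:3][O:2][C:4](c2ccoc2)=[C:8]1C`

`C1CC1/[CH:6]=[S+:3]/[O-:2].C[C:8]#[C:4]c1ccoc1>>C[C:8]1=[C:4](c2ccoc2)[O:2][S:3][C@@H:6]1C1CC1`

Taken from left to right as drawn, each of the two reactions is a 1,3-dipolar cycloaddition of a sulfine (a thiocarbonyl oxide) to an alkyne.

The single change between the two structures is the group on C6: a methyl group in the methyl member, a cyclopropyl group in the cyclopropyl member. The rest of the drawing is common to both reactions and is told once. On the left-hand side of each reaction stand two molecules. One is the sulfine, in which C6 is doubly bonded to S3 and S3 carries O2, with a formal positive charge on S3 and a formal negative charge on O2. The other is the alkyne, with a triple bond between C8 and C4; C8 carries a methyl group and C4 a furan ring. On the right-hand side stands one molecule with a ring of five atoms, running C6, S3, O2, C4, C8. Two bonds are new there: C6-C8 forms, and O2-C4 forms. C6-S3 drops to a single bond, C8-C4 drops to a double bond, and the formal charges on S3 and O2 are gone. No link between two atoms is lost. The changed group stands directly on C6, an atom whose bonds change: on the left C6 is doubly bonded to S3, and on the right it is a ring atom bonded to S3 and C8.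

The level B3LYP-D3(BJ)/def2-SVP and electronic energy are common to the four reaction energies; a reaction energy is, for both members, the difference between the separate, relaxed molecules of the two sides, left-hand side subtracted from right-hand side; structures are not part of the comparison: reactants and products are the gas-phase ones in both media; lower means more negative or less positive, and a lower member is named only where the two differ by more than 1.0 kcal/mol.

The methyl member has a reaction energy of -60.8 kcal/mol in the gas phase, the cyclopropyl member one of -60.5 kcal/mol: too close to call, the difference being 0.3 kcal/mol.

In a conductor-like polarizable continuum model of acetonitrile the reaction energy of the methyl member is -56.0 kcal/mol and that of the cyclopropyl member -54.9 kcal/mol: the methyl member is lower in reaction energy by 1.1 kcal/mol.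

The difference, the cyclopropyl member's reaction energy less the methyl member's, is what a formal exchange would cost or give: the cyclopropyl member's reaction forwards together with the methyl member's backwards.

The methyl member's reaction energy shifts by +4.8 kcal/mol between the gas phase and the conductor-like model of acetonitrile; the cyclopropyl member's shifts by +5.6 kcal/mol; the difference was +0.3 kcal/mol and becomes +1.1 kcal/mol: a change of 0.8 kcal/mol.

For this class the count runs over 566 pairs, which draw on 461 reactions: one reaction energy shifts by 4.7 kcal/mol and a pair's difference by 0.5 kcal/mol (median sizes); in eight pairs out of ten the difference changes by 1.0 kcal/mol at most; 435 pairs can be ranked in the gas phase, and in the conductor-like model of acetonitrile the ranking is unchanged in 411, reversed in 1 and lost, as too close, in 23; the pairs counted for the class include this pair.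

If a pair is a new one of this class, the difference in the gas phase is kept as the estimate in the conductor-like model of acetonitrile, with 1.0 kcal/mol either way covering eight cases out of ten; in 411 of the 435 ranked pairs the lower member stays the same; one reaction energy alone shifts by 4.7 kcal/mol in the median, at least double the 0.5 kcal/mol of a difference; the counts compare one setting with the other and give no verdict on the continuum model.

This pair: a change of 0.8 kcal/mol in the difference, within the 1.0 kcal/mol that covers eight pairs in ten; and a ranking is possible in the conductor-like model of acetonitrile (the methyl member lower) but not in the gas phase.

How often such an estimate holds was counted on some computed cases of the class; for further cases it may hold less often.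

Oxidised sulfur needs a larger basis than def2-SVP. B3LYP-D3(BJ)/def2-SVP puts the gas-phase reaction energies too low: on the same geometries ωB97M-V/def2-TZVP gives -49.5 kcal/mol for the methyl member and -49.9 kcal/mol for the cyclopropyl member.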